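How high is the barrier when one ring turns past the other in these molecules? The answer begins at the drawings, first of compound P, `CC(=O)NC[C@H]1CN(c2ccc(-c3c[cH:4][c:7](-[c:8]4[n:3]nc5ncc[cH:2][n:6]54)[c:5](F)c3)c(F)c2)C(=O)O1`, with the moving part C8-C7, and then of compound Q, `CC(=O)[NH:17][c:9]1c(=O)[nH]c2ccc(Cl)[cH:16][c:15]2[c:12]1-[c:14]1[c:11]([F:10])ccc[cH:13]1`, with the moving part C12-C14.

Each shows the passage of two linked aromatic rings through a common plane. In both, the axis joins a carbon of a fluorinated benzene ring to a carbon of a fused ring system. The origin of both energies and geometries is OrbMol v2, a neural network potential. The fused partner is what differs at the axis: in compound P, C8 sits in a triazole ring sharing an edge with a pyrimidine ring, while in compound Q, C12 sits in a pyridone ring sharing an edge with a chlorobenzene ring. The molecules differ in more than the groups next to the axis. Compound P carries a second fluorobenzene ring and an oxazolidinone ring at its far end, and compound Q carries an acetamide group and a chlorine.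

Take compound P first, reading the atoms that flank its axis. Next to the axis of compound P, N6 belongs to a fused ring, N3 is bare, C5 bears a fluorine and C4 bears a hydrogen. In the flat form of compound P N6 lines up with C4, and N3 with C5. In the form it leaves the angle between the two ring planes of compound P is about 55°, at the saddle point 0°, in the form it reaches about 55°. Here H4 sits on C4, and H2 sits on the pyrimidine carbon bonded to N6. Where N6 of compound P passes C4, H2···H4 closes to 1.75 Å at the saddle point. Values are gas-phase electronic energy, counted from the starting minimum. The turn takes a climb of 5.8 kcal/mol to the saddle point for compound P. Each barrier comes from one starting conformer only. The end of compound P lies at 0.1 kcal/mol against the start, which counts as level. The potential was fitted to ωB97M-V in def2-TZVPD.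

Now read the other drawing in the same order. Around C12-C14 of compound Q, C9 bears a nitrogen substituent, C15 belongs to a fused ring, C11 bears a fluorine and C13 bears a hydrogen. That nitrogen is N17, the amide nitrogen of the acetamide group, and the fluorine is F10. At the saddle point C9 of compound Q faces C13 and C15 faces C11. On the benzene ring of the fused system, the carbon holding H16 lies next to C15, and the chlorine sits on its other neighbour. On the edge where C9 of compound Q faces C13, the closest contact at the saddle point is N17···H13 at 2.17 Å. Where C15 of compound Q passes C11, H16···F10 closes to 2.06 Å at the saddle point. The twist about C12-C14 of compound Q moves from about 65° through 12° at the saddle point to about 70°. The dihedral angle C9-C12-C14-C11 of compound Q is 176° in the transition state. C12-C14 of compound Q moves from 1.48 Å through 1.50 Å at the saddle point to 1.49 Å, and the angle C9-C12-C14 of compound Q moves from 121° through 122° at the saddle to 121°. The energy profile reaches a saddle point 22.4 kcal/mol above the start for compound Q. End minus start of compound Q comes to 0.4 kcal/mol, and the two count as level. Each molecule has one computed transition state here, and others may exist. With that limit stated, the answer can be put as a single step between the molecules. From compound P to compound Q the barrier goes up by 16.6 kcal/mol.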